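Could you walk me through what happens along the path in `C/[N:9]=[N+:7](\C)[N-:6]c1cccc(Cl)c1.C[C:4]#[CH:3]>>C[N:9]1[N:7](C)[N:6](c2cccc(Cl)c2)[CH:3]=[C:4]1C`?

Gladly, and we start at the reactant end, with both molecules exactly as they are drawn. On the left stands a chain of three nitrogen atoms, N9, N7 and N6. N9 carries a methyl group and is drawn with a double bond to N7. N7 carries the positive formal charge and a second methyl group. N6 carries the negative formal charge and the chlorinated benzene ring. Its partner is a small alkyne: C3 is the end that bears a hydrogen atom, C4 bears a methyl group, and C4-C3 is drawn as a triple bond.

The step drawn here, read from left to right, is a 1,3-dipolar cycloaddition of an azimine to an alkyne.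

Now read the right-hand side of the drawing. Two bonds form, N9-C4 and N6-C3. They join the two ends of the nitrogen chain to the two ends of the alkyne, so a ring of five atoms closes, made of N9, N7, N6, C3 and C4. On that side N9-N7 drops to a single bond, and C4-C3 is drawn as a double bond. Each nitrogen keeps the group it carried on the left, and no atom is lost.

That leaves a few things the drawing cannot tell us: how the two new bonds share the work, and where on the path the energy peaks. We will walk the path to find out. One convention for the walk: what follows is electronic energy at B3LYP-D3(BJ)/def2-SVP in the gas phase wherever nothing else is named, with each barrier counted from the complex of the two partners. For the bonds, by bond order is meant the Wiberg bond order in the IAO basis, by charge the IAO charge.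

Where does the transition state lie? The transition state comes at 40% of the stretch of the path in which the bonds change. Judged by how far the bond changes have come, the transition state is early.

How high is that saddle point? The climb to it comes out as a 21.5 kcal/mol barrier in electronic energy above the complex of the two partners at B3LYP-D3(BJ)/def2-SVP in the gas phase. Beside it stands a 23.0 kcal/mol barrier in electronic energy above the complex of the two partners at ωB97M-V/def2-TZVP//B3LYP-D3(BJ)/def2-SVP in the gas phase.

Which of the two new bonds has come further at the transition state? N9-C4 and N6-C3 are about equally far along at the transition state.

Now look at N9-C4 and N6-C3 once more: at 49% of the stretch of the path in which the bonds change the electronic energy at B3LYP-D3(BJ)/def2-SVP in the gas phase is 20.3 kcal/mol above the complex of the two partners, with N9-C4 at 2.02 Å (bond order 0.48), N6-C3 at 2.07 Å (0.44).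

Do the two new bonds change together or one after the other? Along the path N6-C3 and N9-C4 change together. Along the path the bonds change in one stage. Read bond by bond, N9-C4 reaches half of its change at 53% of the stretch of the path in which the bonds change, and N6-C3 reaches half of its change at 53% of that stretch.

Stay with N9-C4 and N6-C3: at 99% of the stretch of the path in which the bonds change the electronic energy at B3LYP-D3(BJ)/def2-SVP in the gas phase is 31.1 kcal/mol below the complex of the two partners, with N9-C4 at 1.46 Å (bond order 1.05), N6-C3 at 1.53 Å (0.94). The point at 99% of that stretch is not the path's end: its energy stands 10.9 kcal/mol above the minimum at the product end of the path. For the step as drawn, the calculation gives a -42.0 kcal/mol reaction energy in electronic energy between the minima at the two ends of the path at B3LYP-D3(BJ)/def2-SVP in the gas phase.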